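Let us start with what sits on the reacting atoms in `CC(=O)/[CH:9]=[N+:4](/C)[O-:2].CS(=O)(=O)/[CH:5]=[CH:7]/C>>CC(=O)[C@H:9]1[N:4](C)[O:2][C@@H:5](S(C)(=O)=O)[C@@H:7]1C`. In the left-hand molecule, C9 carries a hydrogen and an acetyl group and is double-bonded to N4. N4 carries a methyl group and O2, with a formal plus charge on N4 and a formal minus charge on O2. In the other molecule, C5 carries the methylsulfonyl group and C7 carries a methyl group, each of them has one hydrogen, and a double bond joins the two carbons.

Now we read the product. C9-C7 forms and O2-C5 forms, so a five-membered ring closes through C9, N4, O2, C5 and C7. C9-N4 drops to a single bond, and C7-C5 drops to a single bond. As drawn, from left to right, this step is a 1,3-dipolar cycloaddition of a nitrone to an alkene.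

At the saddle point the reacting atoms form a ring of five atoms, and the form we study is exo, with the acetyl carbonyl group s-trans to the reacting C9-N4 double bond. Its geometry, like those of the minima on both sides, is optimised at B3LYP-D3(BJ)/def2-SVP, and every other level here is a single point on those geometries. How high is the barrier at that level? What does each other level do to the number? And where does the reaction energy come out? Before any energy goes on the board, we agree on a convention. The setting, unless another is named: electronic energy, B3LYP-D3(BJ)/def2-SVP, the gas phase, with a barrier measured from the separated molecules.

We take the shifts before the barriers, and we begin by holding the basis set and taking another functional. Going from B3LYP-D3(BJ)/def2-SVP to PBE0-D3(BJ)/def2-SVP//B3LYP-D3(BJ)/def2-SVP, in electronic energy in the gas phase, moves the barrier, counted from the separated molecules, by 0.9 kcal/mol: the two values count as about the same. Now we keep that functional and take the other basis set on our list. Going from B3LYP-D3(BJ)/def2-SVP to PBE0-D3(BJ)/def2-TZVP//B3LYP-D3(BJ)/def2-SVP, in electronic energy in the gas phase, raises the barrier, counted from the separated molecules, by 5.9 kcal/mol. Another functional remains, on that same basis set. Going from B3LYP-D3(BJ)/def2-SVP to ωB97M-V/def2-TZVP//B3LYP-D3(BJ)/def2-SVP, in electronic energy in the gas phase, raises the barrier, counted from the separated molecules, by 7.1 kcal/mol.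

With those three shifts written down, we put up the barriers themselves, in the same order of levels. In the calculation, the barrier in electronic energy above the separated molecules in the gas phase, always with the saddle point and the minima on both sides as optimised at B3LYP-D3(BJ)/def2-SVP, comes to 5.4 kcal/mol at B3LYP-D3(BJ)/def2-SVP, 4.5 kcal/mol at PBE0-D3(BJ)/def2-SVP, 11.3 kcal/mol at PBE0-D3(BJ)/def2-TZVP and 12.5 kcal/mol at ωB97M-V/def2-TZVP.

Now the reaction energies, taken over the same levels. For the step as drawn, the calculation gives a -32.7 kcal/mol reaction energy between the separate, relaxed molecules of the two sides, in electronic energy at B3LYP-D3(BJ)/def2-SVP in the gas phase. The next entry on the board is a -38.7 kcal/mol reaction energy between the separate, relaxed molecules of the two sides, in electronic energy at PBE0-D3(BJ)/def2-SVP//B3LYP-D3(BJ)/def2-SVP in the gas phase. Beneath it we write a -30.1 kcal/mol reaction energy between the separate, relaxed molecules of the two sides, in electronic energy at PBE0-D3(BJ)/def2-TZVP//B3LYP-D3(BJ)/def2-SVP in the gas phase. The column closes with a -33.7 kcal/mol reaction energy between the separate, relaxed molecules of the two sides, in electronic energy at ωB97M-V/def2-TZVP//B3LYP-D3(BJ)/def2-SVP in the gas phase.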